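Student: This step has one saddle point, so which number is its barrier, when several get quoted?

Tutor: Begin with the drawing: `C[N+:3](=[CH2:1])[CH-:7]/[CH:9]=[C:10](/Oc1ccccc1)[CH3:2]>>C[N:3]([CH3:1])/[CH:7]=[CH:9]\[C:10](Oc1ccccc1)=[CH2:2]`. N3 bears the positive formal charge and carries a methyl group, the methylene end C1 and C7, and C7 bears the negative formal charge. At the other end of the chain, C10 carries the phenoxy group and the methyl carbon C2, and H2 sits on C2. In the product the former H2 sits on C1, so H2-C2 breaks and H2-C1 forms. As drawn, C2-C10 rises to a double bond, and so does C9-C7. C10-C9 drops to a single bond, and so does N3-C1.

The step drawn here, read from left to right, is a [1,6] shift of hydrogen from a methyl group, cis to the dipole on the far carbon of the vinyl group, to the methylene end of a vinyl azomethine ylide, giving an N-methyl-1-aminodiene.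

So the questions are these. How high is the barrier? Does the number move with the kind of energy, with the level of theory, with the medium?

Energies are given in electronic energy at ωB97M-V/def2-TZVP//B3LYP-D3(BJ)/def2-SVP in the gas phase and a barrier is counted from the minimum at the reactant end of the path, unless something else is named. On that footing the calculation finds a 6.0 kcal/mol barrier in electronic energy above the minimum at the reactant end of the path at ωB97M-V/def2-TZVP//B3LYP-D3(BJ)/def2-SVP in the gas phase.

Now go through the kinds of energy. Zero-point energy gives a 4.3 kcal/mol barrier in electronic energy with zero-point energy above the minimum at the reactant end of the path at ωB97M-V/def2-TZVP//B3LYP-D3(BJ)/def2-SVP in the gas phase. Enthalpy gives a 3.5 kcal/mol barrier in enthalpy above the minimum at the reactant end of the path at ωB97M-V/def2-TZVP//B3LYP-D3(BJ)/def2-SVP in the gas phase. The next kind is free energy, where the step has a 5.3 kcal/mol barrier in free energy (harmonic, 1 atm) above the minimum at the reactant end of the path at ωB97M-V/def2-TZVP//B3LYP-D3(BJ)/def2-SVP in the gas phase.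

The treatment of low modes after Grimme gives each vibration an entropy between that of a harmonic oscillator and that of a free rotor, the softer the vibration the closer to the rotor, while zero-point energy and enthalpy stay harmonic.

Treated that way, the step has a 5.0 kcal/mol barrier in free energy (low modes after Grimme, 1 atm) above the minimum at the reactant end of the path at ωB97M-V/def2-TZVP//B3LYP-D3(BJ)/def2-SVP in the gas phase. The molar standard state brings a 5.3 kcal/mol barrier in free energy (harmonic, 1 M) above the minimum at the reactant end of the path at ωB97M-V/def2-TZVP//B3LYP-D3(BJ)/def2-SVP in the gas phase and a 5.0 kcal/mol barrier in free energy (low modes after Grimme, 1 M) above the minimum at the reactant end of the path at ωB97M-V/def2-TZVP//B3LYP-D3(BJ)/def2-SVP in the gas phase.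

What happens when the geometries stay and the level of theory changes? With the saddle point and the minima on both sides kept as optimised at B3LYP-D3(BJ)/def2-SVP, the barrier in electronic energy above the minimum at the reactant end of the path in the gas phase comes to 3.1 kcal/mol at B3LYP-D3(BJ)/def2-SVP, 5.6 kcal/mol at M06-2X/6-311+G(d,p), 3.9 kcal/mol at M06-2X/6-31G(d), 5.3 kcal/mol at ωB97X-D/def2-TZVP and 6.0 kcal/mol at ωB97M-V/def2-TZVP. Each of these can also be set against the level of the geometries. In one case, going from B3LYP-D3(BJ)/def2-SVP to M06-2X/6-311+G(d,p)//B3LYP-D3(BJ)/def2-SVP, in electronic energy in the gas phase, raises the barrier, counted from the minimum at the reactant end of the path, by 2.5 kcal/mol. In another, going from B3LYP-D3(BJ)/def2-SVP to M06-2X/6-31G(d)//B3LYP-D3(BJ)/def2-SVP, in electronic energy in the gas phase, moves the barrier, counted from the minimum at the reactant end of the path, by 0.8 kcal/mol: the two values count as about the same. For the remaining functional, going from B3LYP-D3(BJ)/def2-SVP to ωB97X-D/def2-TZVP//B3LYP-D3(BJ)/def2-SVP, in electronic energy in the gas phase, raises the barrier, counted from the minimum at the reactant end of the path, by 2.2 kcal/mol.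

And the medium? Take acetonitrile: the barrier, counted from the minimum at the reactant end of the path, moves by 0.1 kcal/mol on the way from the gas phase into a conductor-like polarizable continuum model of acetonitrile, at B3LYP-D3(BJ)/def2-SVP, in electronic energy: the two values count as about the same. With the second model of that solvent, the barrier, counted from the minimum at the reactant end of the path, moves by 0.1 kcal/mol on the way from the gas phase into the SMD (solvation model based on density) continuum model of acetonitrile, at B3LYP-D3(BJ)/def2-SVP, in electronic energy: the two values count as about the same. Toluene comes next: the barrier, counted from the minimum at the reactant end of the path, moves by 0.0 kcal/mol on the way from the gas phase into a conductor-like polarizable continuum model of toluene, at B3LYP-D3(BJ)/def2-SVP, in electronic energy: the two values count as about the same. With its second model, the barrier, counted from the minimum at the reactant end of the path, moves by 0.0 kcal/mol on the way from the gas phase into the SMD (solvation model based on density) continuum model of toluene, at B3LYP-D3(BJ)/def2-SVP, in electronic energy: the two values count as about the same.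

Where does the step lead? The step has a -26.5 kcal/mol reaction energy in electronic energy between the minima at the two ends of the path at ωB97M-V/def2-TZVP//B3LYP-D3(BJ)/def2-SVP in the gas phase. It also has a -22.8 kcal/mol reaction energy in electronic energy between the minima at the two ends of the path at B3LYP-D3(BJ)/def2-SVP in the gas phase.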